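On seeing `COC(=O)[C:5]1=[C:3](C(=O)C(F)(F)F)[C@@H:9]2O[C@H:2]1[CH:1]=[CH:4]2>>COC(=O)[c:5]1[c:3](C(=O)C(F)(F)F)[cH:9]o[cH:2]1.[CH:4]#[CH:1]` the forecaster thought of a furan and an alkyne bound in one bicyclic adduct. As drawn, from left to right, this step is a retro-Diels-Alder loss of an alkyne from a 7-oxanorbornadiene to a furan.

Read the drawing atom by atom, as the forecaster did. C5 and C3 share a double bond; C5 carries the ester group and C3 carries the trifluoroacetyl group. C2 and C9 are the bridgeheads, and the ring oxygen joins them. C9 is bonded to C3, C4 and that oxygen, while C2 is bonded to C5, C1 and the oxygen. C1 and C4 share the other double bond, on the bridge that has no substituents. Which bonds must go? C9-C4 and C2-C1 break, so each lost bond runs from a bridgehead to the unsubstituted bridge. C1 and C4 leave as acetylene, and the oxygen ring stays behind as a furan with both groups on it.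

What should such a step cost? The forecaster reasoned that stretching two strong single bonds at once would be expensive. It argued that acetylene would bring no stabilisation of its own. The forecaster thought that the forming furan ring would lower the cost considerably. And the two groups on C5 and C3? The forecaster judged both to be strong acceptors. It reasoned that they would end up conjugated with the furan. The forecaster argued that neither group is attached to a breaking bond, and that they should disturb the two bonds only slightly. You would then expect the two breaking bonds to reach close to equal lengths. The forecaster pictured a geometrically central transition state. It expected the furan ring to be partly formed there and the departing carbon pair to be partly triple bonded.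

Now open the calculation and follow the bonds. What happens to C9-C4? The path opens with a C9-C4 distance of 1.55 Å at the reactant end of the path and reaches a C9-C4 distance of 2.08 Å at the transition state. The forecast of 2.18 Å for C9-C4 was 0.10 Å too long, which counts as a hit. And the bond on the ester side, C2-C1? The path opens with a C2-C1 distance of 1.55 Å at the reactant end of the path and reaches a C2-C1 distance of 2.20 Å at the transition state. The forecast of 2.21 Å for C2-C1 was 0.01 Å too long, which counts as a hit. Put the two side by side: C2-C1 at the transition state, 2.20 Å, is longer than C9-C4, 2.08 Å.

What motion carries the molecule across the top? The transition state has a single imaginary frequency of 564i cm-1. Within that motion, C9-C4 makes up 55% of the stretching of the two breaking bonds in the imaginary mode, and C2-C1 makes up 45% of the stretching of the two breaking bonds in the imaginary mode.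

For the next question you need a yardstick, and the bond orders are of Wiberg's kind, in the IAO basis and the charges are IAO charges, at B3LYP-D3(BJ)/def2-SVP. What remains of the two bonds that break? The transition state has a bond order of 0.43 for C9-C4 at the transition state and a bond order of 0.36 for C2-C1. Compare them directly: the bond order of C2-C1 at the transition state, 0.36, is smaller than that of C9-C4, 0.43. The departing pair has a bond order of 2.48 for C1-C4 at the transition state. In the ring that stays, the same structure has a bond order of 1.24 for C9-C3, a bond order of 1.31 for C5-C2 and a bond order of 1.39 for C3-C5. Measured between the two ends of the path, C9-C4 stands at 56% of its change in bond order, and C2-C1 stands at 63% of its change in bond order. On average the two breaking bonds stand at 59% of their change in bond order. The blind forecast that the transition state would be central holds: this is a central transition state.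

That leaves the cost of the step. Energies are given in electronic energy at ωB97M-V/def2-TZVP//B3LYP-D3(BJ)/def2-SVP in the gas phase, unless something else is named, and a barrier is counted from the minimum at the reactant end of the path. The step as a whole comes with a reaction energy in electronic energy between the minima at the two ends of the path at ωB97M-V/def2-TZVP//B3LYP-D3(BJ)/def2-SVP in the gas phase that comes to 11.7 kcal/mol. And how high is the climb? With the saddle point and the minima on both sides kept as optimised at B3LYP-D3(BJ)/def2-SVP, the barrier in electronic energy above the minimum at the reactant end of the path in the gas phase comes to 36.0 kcal/mol at B3LYP-D3(BJ)/def2-SVP, 37.9 kcal/mol at B3LYP-D3(BJ)/6-31G(d), 37.0 kcal/mol at M06-2X/6-311+G(d,p), 42.6 kcal/mol at ωB97X-D/def2-SVP and 40.5 kcal/mol at ωB97M-V/def2-TZVP. The blind forecast of 33.0 kcal/mol for the barrier in electronic energy above the minimum at the reactant end of the path at ωB97M-V/def2-TZVP//B3LYP-D3(BJ)/def2-SVP in the gas phase was 7.5 kcal/mol too low.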